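Notes to self on a cycloaddition of a furan with an enal. Start from the drawing. In `C=C/C=C/[c:4]1o[cH:6][cH:1][cH:5]1` the five-membered ring holds one oxygen, flanked by C4 and C6. C4 carries the butadienyl chain, C6 carries only a hydrogen, and C5 and C1 are the two remaining ring carbons, each with one hydrogen. The other molecule, `O=C[CH:7]=[CH2:2]`, is an alkene with the aldehyde group on C7 and a plain methylene end at C2.

In the product `C=C/C=C/[C@@:4]12O[C@@H:6]([CH:1]=[CH:5]1)[C@@H:7](C=O)[CH2:2]2` two bonds are new: C4-C2 forms and C6-C7 forms. That ties the methylene end to the carbon bearing the chain, and the aldehyde-bearing carbon to the unsubstituted carbon next to oxygen. Inside the old furan, C4-C5 drops to a single bond, C1-C6 drops to a single bond, and C5-C1 rises to a double bond. In the alkene, C2-C7 drops to a single bond. The oxygen ends up as a bridge between C4 and C6, and the side chain stays as drawn.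

At the saddle point the reacting atoms form a ring of six atoms; its shape is endo, with the enal s-cis. The saddle point and the minima on both sides were optimised at B3LYP-D3(BJ)/def2-SVP in the gas phase; every other level is a single point on those structures.

Questions to keep open while reading on. How high is the barrier at the level of the geometries? What does each of the other levels give for it? On which side of zero does the reaction energy stand at each level?

Convention before any energy: unless something else is named, an energy here is an electronic energy at B3LYP-D3(BJ)/def2-SVP in the gas phase, and a barrier is counted from the separated molecules.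

Barriers, all five levels in a row: with the saddle point and the minima on both sides kept as optimised at B3LYP-D3(BJ)/def2-SVP, the barrier in electronic energy above the separated molecules in the gas phase comes to 18.6 kcal/mol at B3LYP-D3(BJ)/def2-SVP, 27.0 kcal/mol at B3LYP/6-31G(d), 22.2 kcal/mol at B3LYP-D3(BJ)/def2-TZVP, 20.2 kcal/mol at ωB97M-V/def2-TZVP and 19.1 kcal/mol at ωB97X-D/def2-SVP.

Now the reaction energies, same order. The geometry's own level gives a -0.8 kcal/mol reaction energy in electronic energy between the separate, relaxed molecules of the two sides at B3LYP-D3(BJ)/def2-SVP in the gas phase. Next stands a 6.2 kcal/mol reaction energy in electronic energy between the separate, relaxed molecules of the two sides at B3LYP/6-31G(d)//B3LYP-D3(BJ)/def2-SVP in the gas phase. Then there is a 4.0 kcal/mol reaction energy in electronic energy between the separate, relaxed molecules of the two sides at B3LYP-D3(BJ)/def2-TZVP//B3LYP-D3(BJ)/def2-SVP in the gas phase. The calculation also has a -8.0 kcal/mol reaction energy in electronic energy between the separate, relaxed molecules of the two sides at ωB97M-V/def2-TZVP//B3LYP-D3(BJ)/def2-SVP in the gas phase. The remaining entry is a -8.6 kcal/mol reaction energy in electronic energy between the separate, relaxed molecules of the two sides at ωB97X-D/def2-SVP//B3LYP-D3(BJ)/def2-SVP in the gas phase.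

Finally the shifts of the barrier against the geometry's own level, again in that order. In electronic energy in the gas phase, the change from B3LYP-D3(BJ)/def2-SVP to B3LYP/6-31G(d)//B3LYP-D3(BJ)/def2-SVP raises the barrier, counted from the separated molecules, by 8.4 kcal/mol. In electronic energy in the gas phase, the change from B3LYP-D3(BJ)/def2-SVP to B3LYP-D3(BJ)/def2-TZVP//B3LYP-D3(BJ)/def2-SVP raises the barrier, counted from the separated molecules, by 3.6 kcal/mol. In electronic energy in the gas phase, the change from B3LYP-D3(BJ)/def2-SVP to ωB97M-V/def2-TZVP//B3LYP-D3(BJ)/def2-SVP raises the barrier, counted from the separated molecules, by 1.6 kcal/mol. In electronic energy in the gas phase, the change from B3LYP-D3(BJ)/def2-SVP to ωB97X-D/def2-SVP//B3LYP-D3(BJ)/def2-SVP moves the barrier, counted from the separated molecules, by 0.5 kcal/mol, which counts as about the same.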